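`O=[c:2]1[o:5][n:3][c:8](-[c:4]2cccc(-c3ccncc3)c2)[o:7]1`

The bonds to deal with are C4-N3, which has to be made, and C4-C8, N3-O5 and C2-O7, which have to be broken, in `O=[c:2]1[o:5][n:3][c:8](-[c:4]2cccc(-c3ccncc3)c2)[o:7]1>>O=[C:2]=[O:5].c1cc(-c2ccncc2)c[c:4]([N:3]=[C:8]=[O:7])c1`. As drawn, from left to right, this step is a loss of carbon dioxide from a dioxazolone to an isocyanate (the Lossen type).

The starting material, `O=[c:2]1[o:5][n:3][c:8](-[c:4]2cccc(-c3ccncc3)c2)[o:7]1`, is built around a five-membered ring of C2, O5, N3, C8 and O7, three of these ring atoms being heteroatoms. C2 is the ring's carbonyl carbon: it is bonded to O5 and O7 and carries an unlabelled oxygen outside the ring, which stays double-bonded to C2 throughout the step. N3 stands between O5 and C8. C8 is the second ring carbon, double-bonded to N3 and single-bonded to O7, and it carries the aryl group through C4. That aryl group is a benzene ring with C4 as its point of attachment and a pyridine ring in the meta position, bonded through the carbon para to the pyridine nitrogen. The pyridine ring and the remaining benzene carbons take part in none of the bond changes, and nothing in the reactant carries a formal charge as drawn.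

N3-O5 and C2-O7 both break, which opens the ring at two places. C2 leaves with O5 and its unlabelled oxygen as `O=[C:2]=[O:5]`, and O5-C2 rises to a double bond. In the same step C4-C8 breaks and C4-N3 forms, moving the aryl group from carbon to nitrogen. C8-O7 rises to a double bond. The new molecule is `[O:7]=[C:8]=[N:3][c:4]1cccc(-c2ccncc2)c1`, in which N3 bears the aryl group and C8 bears just N3 and O7.

On geometries from B3LYP-D3(BJ)/def2-SVP throughout: electronic energies in the gas phase, with barriers from the reactant at its lowest located minimum. The barrier of this step: 42.6 kcal/mol at B3LYP/def2-SVP; 42.3 kcal/mol at B3LYP-D3(BJ)/def2-SVP; the move, -0.3 kcal/mol. Over 213 steps of the class, computed alike, that change has a median of -0.3 kcal/mol; its middle eight tenths run from -0.6 kcal/mol to -0.2 kcal/mol: this step lies inside that span. The class's median move, -0.3 kcal/mol, is small: what counts on a next step of this class computed alike is the allowance: the barrier at B3LYP/def2-SVP with the median added came within 0.3 kcal/mol of the barrier at B3LYP-D3(BJ)/def2-SVP in eight of ten or more of these steps. For this step too the sum came within the allowance: 42.3 kcal/mol, 0.0 kcal/mol from its barrier at B3LYP-D3(BJ)/def2-SVP; without the median added the miss is 0.3 kcal/mol; this step is itself among the 213 steps counted.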